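The forecaster thought of an alkyl shift tied to a proton transfer as soon as it saw the two structures. I want to read the structures myself before I retell its reasoning.

The reactant is `C[CH:2](C)[C:6](O)(C[CH:5]=[O:8])[OH:3]`. C6 carries two hydroxyl groups, the isopropyl carbon C2 and a methylene group. That methylene group carries the aldehyde carbon C5 with its oxygen O8. The product is `C[CH:2](C)[CH:5](C[C:6](O)=[O:3])[OH:8]`. There C2 sits on C5, and O8 bears the former H3. So four bonds must change as drawn. C5-C2 forms. O8-H3 forms. C2-C6 breaks. O3-H3 breaks. C6-O3 rises to a double bond, and C5-O8 drops to a single bond. The reacting atoms form a ring of six atoms at the transition state. That much I commit to.

Now the forecast. The forecaster pictured C2 bridging C6 and C5 over the methylene group in a tight arrangement. It reasoned that the migrating carbon would be poorly bonded to both partners at once. The forecaster argued that the two hydroxyl groups on C6 should help release C2, and it thought that protonation of O8 should make C5 ready to take the group up. Even so, the forecaster expected the shift to be costly, so it expected a high barrier. It expected C2-C6 to be stretched at the transition state. It expected the proton to be shared about evenly between O3 and O8. The forecaster reasoned that the heavy-atom change would be about evenly divided too, so it guessed a central transition state.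

Next I look at the saddle point itself. The calculation gives 2.24 Å for C5-C2 and 1.52 Å for O8-H3 and 2.33 Å for C2-C6 and 1.05 Å for O3-H3 at the transition state. Lengths alone do not tell me each bond's share of its change. For that I need bond orders, and a convention: by bond order is meant the Wiberg bond order in the IAO basis, by charge the IAO charge, at B3LYP-D3(BJ)/def2-SVP on the data set's geometries. For the carbon shift, the calculation gives a bond order of 0.30 for C2-C6 at the transition state and a bond order of 0.36 for C5-C2. On the breaking carbon-carbon bond: C2-C6 has made 68% of its change in bond order. On the forming one: C5-C2 has made 37% of its change in bond order. Then the proton. On its two bonds: O3-H3 has made 22% of its change in bond order, and O8-H3 has made 20% of its change in bond order. Setting the two breaking bonds side by side: the bond order of C2-C6 at the transition state, 0.30, is smaller than that of O3-H3, 0.63. Over all four: on average the four forming and breaking bonds stand at 37% of their change in bond order at the transition state. The calculation also gives a synchronicity of 0.71 at the transition state.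

Where does charge sit in this picture? On the migrating carbon the calculation gives a charge of -0.23 e on C2 at the transition state, and on the carbon it leaves a charge of 0.51 e on C6.

Now I need energies. The convention comes before them: unless something else is named, an energy here is an electronic energy at B3LYP-D3/TZVP in the gas phase, and a barrier is counted from the reactant as the data set optimised it on its own. The RGD1 data set reports no path followed from this saddle point at a DFT level; it assigned the saddle point to this reaction with a trained classifier; the energies, at B3LYP-D3/TZVP, are the set's own, and the bond orders and charges are ours, at B3LYP-D3(BJ)/def2-SVP on the set's geometries. How high is the climb? The calculation gives a barrier of 62.1 kcal/mol in electronic energy at B3LYP-D3/TZVP in the gas phase (above the reactant as the data set optimised it on its own). For the two sides of the step it gives a -16.6 kcal/mol reaction energy in electronic energy at B3LYP-D3/TZVP in the gas phase (between the molecules of the two sides, each as the data set optimised it on its own). The way back shows a 78.7 kcal/mol reverse barrier in electronic energy at B3LYP-D3/TZVP in the gas phase (above the product as the data set optimised it on its own).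

I go through the forecast item by item. On the barrier: the blind forecast of 45.0 kcal/mol for the barrier in electronic energy at B3LYP-D3/TZVP in the gas phase (above the reactant as the data set optimised it on its own) lies 17.1 kcal/mol under the calculated value. On the breaking carbon-carbon bond: the blind forecast of 2.10 Å for C2-C6 at the transition state is 0.23 Å shorter than the calculated value. On the proton's new bond: the forecast of 1.20 Å for O8-H3 is 0.32 Å shorter than the calculated value. On the position of the transition state: the blind forecast that the transition state would be central does not hold: this is an early transition state.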